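How far, and which way, is the barrier of the step `N[C@@H:9](CO)[C:7]#[N:3]>>N[C@@H:9](CO)[N+:3]#[C-:7]` corrected, and what margin goes with a further step of its class? As drawn, C9 bears an amino group, a hydroxymethyl group, one hydrogen and the cyano group, whose carbon C7 sits directly on C9 and whose nitrogen N3 is the terminal atom. The bonds that change in this step: a carbon-nitrogen bond forms and a carbon-carbon bond breaks; the members of its class, steps that start from one molecule, drawn from two public data sets and recomputed here, share this pattern. Membership goes by the changing bonds and by which of them share an atom, not by what else the molecule bears; the largest member has 10 non-hydrogen atoms. The reactant is an open-chain molecule of six non-hydrogen atoms, with three carbons in its chain and C9 at the centre of that chain. C9 carries four different groups and is drawn with a defined configuration. In the reactant C7 has two partners, C9 and N3, and N3 is triple-bonded to C7 and carries no formal charge. The step is an isomerisation of one molecule: reactant and product hold the same atoms and differ in the way the two-atom group is attached to C9. C9-C7 breaks and C9-N3 forms. These two bonds share C9, and their other ends, C7 and N3, are bonded to each other. The product is the isocyanide: its new bond is C9-N3, N3 now bears C9 and C7 with a formal positive charge, and C7 is the terminal atom, bound to N3 alone, with a formal negative charge. Measured from the minimum at the reactant end of the path, the two barriers share one level, B3LYP-D3(BJ)/def2-SVP, which also gave geometries and harmonic frequencies; the gas counts as ideal, 1 atm, 298.15 K; in this class one molecule passes through the saddle point. From electronic to Gibbs free energy a barrier adds three changes: zero-point energy, thermal enthalpy, and entropy times minus the temperature. For this step the calculation gives 51.9 kcal/mol in electronic energy and 49.6 kcal/mol in free energy: its correction is -2.3 kcal/mol. Taken alone the entropy term amounts to -0.7 kcal/mol; with one molecule, translation is kept and rotation nearly so, and what changes is vibration. Counted over 250 of the class's steps, the correction has a median of -2.0 kcal/mol; the middle four fifths reach from -3.3 kcal/mol to -1.3 kcal/mol; the step told here lies inside that range. With 2.0 kcal/mol taken off, the electronic barrier met the barrier in free energy within 1.3 kcal/mol in at least four of five counted steps; the same serves for a further step of the class. Checked on this step itself: 49.9 kcal/mol from the rule, 49.6 kcal/mol from the calculation, a distance of 0.3 kcal/mol, inside the margin.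

How often such an estimate holds was counted on some computed cases of the class; for further cases it may hold less often.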